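The question is how high the barrier of the step `C=[C:1](OO)[CH:5]=[O:8]>>[O+:8]#[C-:5].C=[CH:1]OO` stands and what its transition state looks like.

The forecaster saw the structures, the bonds that change, the level and the medium, and it saw no number of the calculation. In the reactant `C=[C:1]([CH:5]=[O:8])OO`, C1 carries the methylene end, the hydroperoxy group and the aldehyde carbon C5, and C5 carries H5 and the doubly bonded O8. The products are carbon monoxide, `[C-:5]#[O+:8]`, and the second product `C=[CH:1]OO`, in which the former H5 stands on C1. C1-H5 forms, and C5-H5 and C1-C5 break. The hydroperoxy group and the methylene end keep all their bonds. At the transition state C1, C5 and H5 form a ring of three atoms, and C5-O8 lies outside it.

The forecaster pictured H5 on a bridge between C1 and C5 with weak bonds to both carbons. It reasoned that C1-C5 would be stretched toward rupture during that passage, and it thought this a strong bond. The forecaster expected the tightening carbon-oxygen bond to win back some energy. It thought the three-membered arrangement would get scant stabilization from its surroundings. The hydroperoxy group was thought to make C1 a slightly better acceptor for the hydrogen, and the forecaster expected a small lowering from it. Conjugation of the methylene end with the carbonyl was expected to stabilize the reactant and to work the other way. The forecaster concluded that the barrier would lie in the range of concerted aldehyde decarbonylations, somewhat lowered. For the geometry it expected H5 roughly midway between the carbons. H5 should sit a little closer to C5, since that bond would be partly retained during the making of the new one. The forecaster expected C1-C5 to be considerably stretched by then, and it concluded that the transition state would be central.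

The calculation now takes over. Barriers are counted from the minimum at the reactant end of the path; unless something else is named they are given in electronic energy, in the gas phase, at M06-2X/def2-TZVP//B3LYP-D3(BJ)/def2-SVP. On the height of this step, the barrier in electronic energy above the minimum at the reactant end of the path in the gas phase, always with the saddle point and the minima on both sides as optimised at B3LYP-D3(BJ)/def2-SVP, comes to 89.2 kcal/mol at B3LYP-D3(BJ)/def2-SVP, 91.8 kcal/mol at ωB97M-V/def2-TZVP and 93.3 kcal/mol at M06-2X/def2-TZVP. The blind forecast of 71.0 kcal/mol for the barrier in electronic energy above the minimum at the reactant end of the path at M06-2X/def2-TZVP//B3LYP-D3(BJ)/def2-SVP in the gas phase was 22.3 kcal/mol too low. The step as a whole comes with a reaction energy in electronic energy between the minima at the two ends of the path at M06-2X/def2-TZVP//B3LYP-D3(BJ)/def2-SVP in the gas phase that comes to 1.7 kcal/mol.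

The structure at the top of the climb has a single imaginary frequency of 1207i cm-1. The lengths can be read starting from the carbon that H5 leaves. The optimised structures show C5-H5 at 1.12 Å at the reactant end of the path and C5-H5 at 1.45 Å at the transition state. The forecast of 1.32 Å for C5-H5 was 0.13 Å too short. The carbon that receives H5 is the next place to look. The path has C1-H5 at 1.09 Å at the product end of the path and C1-H5 at 1.42 Å at the transition state. The forecast of 1.38 Å for C1-H5 was 0.04 Å too short, which counts as a hit. The link between the two carbons remains. Along the same path stand C1-C5 at 1.48 Å at the reactant end of the path and C1-C5 at 1.38 Å at the transition state. The forecast that C1-C5 would be considerably stretched does not hold: the bond is shorter at the transition state than in the reactant.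

For the state of the bonds at the saddle point, the charges are IAO charges and the bond orders are of Wiberg's kind, in the IAO basis, at B3LYP-D3(BJ)/def2-SVP. The hydrogen is bound through C1-H5 with a bond order of 0.42 at the transition state and C5-H5 with a bond order of 0.36. The heavy atoms are joined through C1-C5 with a bond order of 1.18 and C5-O8 with a bond order of 1.95. Set side by side, the bond order of C1-C5 at the transition state, 1.18, is larger than that of C5-H5, 0.36. The atoms of the ring carry charges as well. The carbon that loses the hydrogen shows a charge of 0.24 e on C5 at the reactant end of the path beside a charge of 0.33 e on C5 at the transition state. The hydrogen itself shows a charge of 0.10 e on H5 at the reactant end of the path beside a charge of 0.13 e on H5 at the transition state. The receiving carbon shows a charge of 0.16 e on C1 at the reactant end of the path beside a charge of 0.17 e on C1 at the transition state.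

The motion over the saddle comes next. C1-H5 makes up 70% of the stretching of the three forming and breaking bonds in the imaginary mode, and C5-H5 makes up 30% of the stretching of the three forming and breaking bonds in the imaginary mode. C1-C5 makes up 0% of the stretching of the three forming and breaking bonds in the imaginary mode. The bond orders then give the distance covered by each bond. C1-H5 has covered 45% of the way to its product bond order at the transition state, and C5-H5 has covered 60% of the way to its product bond order. C1-C5 has covered -14% of the way to its product bond order. On average the three forming and breaking bonds stand at 30% of their change in bond order. The sequence of events can now be stated. Along the path the bonds change in one stage. Along the path C5-H5 and C1-H5 change together, and along the path C5-H5 changes before C1-C5. Along the path C1-C5 lags behind C1-H5. The blind forecast that the transition state would be central does not hold: this is an early transition state.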